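On seeing `N[c:1]1[cH:5][nH:4][n:3][n:8]1` and the open chain `[H]/[N:4]=[CH:5]/[C:1](N)=[N+:8]=[N-:3]`, the forecaster thought of a ring unfolding. It pictured the electrons of the five-membered ring simply redistributing while one ring bond gives way. As drawn, N4 carries a hydrogen and is joined to N3 and to C5. The amino group stands on C1, which is joined to N8 and to C5. In the product N4 keeps its hydrogen as an imine nitrogen, and N8 and N3 stand as a diazo group on C1. The labelled reaction is `N[c:1]1[n:8][n:3][nH:4][cH:5]1>>[H]/[N:4]=[CH:5]/[C:1](N)=[N+:8]=[N-:3]`.

How high should the barrier be? The forecaster reasoned that the stabilisation of the cyclic form would have to be given up. It expected the amino group on C1 to feed its lone pair toward the diazo end of the open chain, which is probably mistaken, as the diazo carbon is already electron-rich. The forecaster argued, mistakenly, that this donation would stabilise the product (diazo compounds are stabilised by π acceptors on that carbon, not by π donors), and, on that premise, that it would ease the climb as well, since the transition state was thought to have diazo character already. Even so, the forecaster judged that cleaving a ring bond between two nitrogens with no outside help would be costly. The forecaster concluded that the open form would still lie above the ring.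

Where on the path should the transition state lie? The forecaster inferred from that energy balance that the transition state should look like the open chain. It expected the separation of N4 and N3 to be stretched beyond its ring value, and the diazo unit should by then be close to linear.

What does the ring bond look like at the start and at the top? In the optimised ring the calculation finds N4-N3 measuring 1.33 Å at the reactant end of the path. The saddle point, which has a single imaginary frequency of 208i cm-1, shows N4-N3 measuring 2.29 Å at the transition state. For that distance, the forecast of 1.95 Å for N4-N3 is 0.34 Å shorter than the calculated value.

What has happened to the bonding at that point? A word on terms: by bond order is meant the Wiberg bond order in the IAO basis, by charge the IAO charge. The breaking bond appears as N4-N3 with a bond order of 0.30 at the transition state. Around it the chain has C5-N4 with a bond order of 1.76 and C1-C5 with a bond order of 1.17, while the diazo end has N3-N8 with a bond order of 2.24. On the course of these changes, along the path the bonds change in one stage.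

Where does the charge go as the two nitrogens part? The ring starts with a charge of -0.10 e on N4 at the reactant end of the path and a charge of -0.11 e on N3. At the saddle point the computed values are a charge of -0.44 e on N4 at the transition state and a charge of -0.04 e on N3.

How far along is the breaking bond? By its bond order, N4-N3 has made 82% of its change in bond order. The blind forecast that the transition state would be late holds: the transition state is late.

What does the opening cost? For the energies, the level is B3LYP-D3(BJ)/def2-SVP in the gas phase and the energies are given in electronic energy, unless something else is named; a barrier is counted from the minimum at the reactant end of the path. The two ends of the path are separated by a reaction energy in electronic energy between the minima at the two ends of the path at B3LYP-D3(BJ)/def2-SVP in the gas phase that comes to 26.1 kcal/mol. The climb to the saddle point comes out as a barrier of 32.0 kcal/mol in electronic energy above the minimum at the reactant end of the path at B3LYP-D3(BJ)/def2-SVP in the gas phase. The blind forecast of 32.0 kcal/mol for the barrier in electronic energy above the minimum at the reactant end of the path at B3LYP-D3(BJ)/def2-SVP in the gas phase is exactly the calculated value and counts as a hit.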